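`Cl[C:8]1=[CH:3][CH2:5][N:7]=[N:4][C@@H:6]1c1ccccc1>>Cl/[C:8]([CH:3]=[CH2:5])=[CH:6]\c1ccccc1.[N:7]#[N:4]`

`CC[C:8]1=[CH:3][CH2:5][N:7]=[N:4][C@H:6]1c1ccccc1>>CC/[C:8]([CH:3]=[CH2:5])=[CH:6]\c1ccccc1.[N:7]#[N:4]`

As drawn, from left to right, either reaction is a retro-Diels-Alder loss of dinitrogen from a 3,6-dihydropyridazine to a diene.

In both the chloro member and the ethyl member, the reactant is a six-membered ring whose atoms run C8, C3, C5, N7, N4, C6 and back to C8. The ring holds two double bonds, C3-C8 and N4-N7. C5 is a methylene carbon, and C6 carries one hydrogen and a phenyl group. In each reaction C5-N7 breaks and C6-N4 breaks, which opens the ring and releases N4 and N7 as one fragment. C3-C8 drops to a single bond, C5-C3 rises to a double bond, C8-C6 rises to a double bond, and N4-N7 rises to a triple bond. The one group that is changed sits on C8: a chlorine atom in the chloro member, an ethyl group in the ethyl member. C8 is an end of neither breaking bond. It is bonded directly to C6, which is an end of C6-N4. The products are dinitrogen and an open-chain diene whose carbon chain runs C5, C3, C8, C6, with the phenyl group still on C6 and the varied group still on C8.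

One set of geometries, from B3LYP-D3(BJ)/def2-SVP, serves both levels; every barrier below is an electronic energy in the gas phase; two barriers that lie 1.0 kcal/mol or less apart count as too close to call; the zero of both barriers is the reactant at its lowest located minimum.

The chloro member comes to a barrier of 6.4 kcal/mol at B3LYP/def2-SVP, the ethyl member to one of 8.2 kcal/mol, a gap of 1.8 kcal/mol with the chloro member as the lower.

The chloro member's barrier stands at 7.5 kcal/mol and the ethyl member's at 9.2 kcal/mol at B3LYP-D3(BJ)/def2-SVP, a gap of 1.7 kcal/mol with the chloro member as the lower.

With the change of level the chloro member's barrier moves by +1.1 kcal/mol and the ethyl member's by +1.0 kcal/mol; the ethyl member's barrier less the chloro member's makes a gap of +1.8 kcal/mol before the change and of +1.7 kcal/mol after, a move of 0.1 kcal/mol.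

For the 315 pairs counted in this class, which 253 reactions make up, the median size of a barrier's move is 0.4 kcal/mol, that of a gap's move 0.3 kcal/mol; 0.8 kcal/mol or less is the move of eight gaps in ten; counted over the 159 pairs whose gap is called at B3LYP/def2-SVP: the same order at B3LYP-D3(BJ)/def2-SVP in 128, the other order in 1, too close to call in 30; the count takes in this pair too.

If a further pair of this class is in question, the estimate of the gap at B3LYP-D3(BJ)/def2-SVP is the gap at B3LYP/def2-SVP, to within 0.8 kcal/mol in eight cases of ten; the barriers themselves move somewhat further: 0.4 kcal/mol in the median against 0.3 kcal/mol, less than twice as far; how true either level is lies outside these numbers.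

The gap of this pair moves by 0.1 kcal/mol, which lies within the 0.8 kcal/mol that covers eight cases of ten; the pair's order holds: the chloro member has the lower barrier at B3LYP/def2-SVP and at B3LYP-D3(BJ)/def2-SVP.

How often such an estimate holds was counted on some computed cases of the class; for further cases it may hold less often.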